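The bonds to make and to change can be read off the labels in this reaction: `CC(C)[C:6](C)=[C:2]=O.C1CC1[CH:9]=[O:4]>>CC(C)[C@@:6]1(C)[C:2](=O)[O:4][C@H:9]1C1CC1`. As drawn, from left to right, this step is a [2+2] cycloaddition of a ketene with a carbonyl compound to a beta-lactone. Two bonds form: C6-C9, joining the two carbons, and C2-O4, joining the central ketene carbon to the aldehyde oxygen. In the same step, C6-C2 drops to a single bond and C9-O4 drops to a single bond. No bond breaks outright and no atom leaves: every atom of both molecules ends up in the product.

Now the two molecules. `C[C:6](=[C:2]=O)C(C)C` is the ketene. C2 is the middle carbon of its cumulated chain, doubly bonded to C6 on one side and to an unlabelled oxygen on the other, and it bears nothing else. C6 is the end carbon, carrying a methyl group and an isopropyl group and no hydrogen. `[O:4]=[CH:9]C1CC1` is the aldehyde, cyclopropanecarbaldehyde. C9 is its carbonyl carbon, carrying one hydrogen and a cyclopropyl group, and O4 is its carbonyl oxygen. The three-membered ring holds no labelled atom, and none of its bonds changes as drawn.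

New in the product is a four-membered ring made of C6, C2, O4 and C9. C2 now bears O4 beside its carbonyl oxygen. C6 is a quaternary carbon, and C9 bears O4 through a single bond. C6 and C9 are both stereocentres, each drawn with a defined configuration.

Counted from the separated molecules: electronic energies, gas phase, geometries from B3LYP-D3(BJ)/def2-SVP throughout. -0.8 kcal/mol: by so much this step's barrier moves from M06-2X/def2-TZVP, 27.6 kcal/mol, to ωB97M-V/def2-TZVP, 26.8 kcal/mol. Eight of ten of the 357 steps of its class computed alike show a move between -1.3 kcal/mol and 0.0 kcal/mol, with a median of -0.9 kcal/mol: this step lies inside that span. For a next step of this class computed alike: add the class's median to the barrier at M06-2X/def2-TZVP and allow for 0.9 kcal/mol: so near the sum came to the barrier at ωB97M-V/def2-TZVP in eight of ten or more of these steps. Tried on this step: 26.7 kcal/mol expected, 26.8 kcal/mol found at ωB97M-V/def2-TZVP: off by 0.1 kcal/mol, inside the allowance.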